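Looking at `Fc1cc(F)c[n:3]c1.C[C:5]1(C(F)(F)F)[O:4][O:7]1>>Fc1cc(F)c[n+:3]([O-:4])c1.C[C:5](C(F)(F)F)=[O:7]`, which bonds have to be made and broken, and what does the calculation make of a step like this one?

N3-O4 has to be made, while O4-O7 and O4-C5 have to be broken. As drawn, from left to right, this step is an oxidation of a pyridine at nitrogen to its N-oxide by a dioxirane.

Take the left side of the arrow. The pyridine `Fc1c[n:3]cc(F)c1` is a six-membered ring of five carbons and one nitrogen, with two fluorine atoms on the ring, each on a carbon of its own. N3 is that ring nitrogen, neutral as drawn and bonded to two ring carbons that each carry one hydrogen. Each of those two carbons is bonded in turn to a carbon bearing fluorine, and a third hydrogen-bearing carbon lies between the two fluorine-bearing ones.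

The dioxirane `C[C:5]1(C(F)(F)F)[O:4][O:7]1` is a three-membered ring of one carbon and two oxygen atoms. O4 and O7 are joined to each other, and each is joined to C5, which also carries a methyl group and a trifluoromethyl group.

Now the right side. O4 passes from the dioxirane to N3. In `[O-:4][n+:3]1cc(F)cc(F)c1`, N3 bears a formal positive charge and O4, with N3 as its one neighbour, bears a formal negative charge. The other product, `C[C:5](=[O:7])C(F)(F)F`, is an open-chain ketone, and the three-membered ring is gone. C5 is its carbonyl carbon and O7 its carbonyl oxygen, with the methyl and trifluoromethyl groups as the two further groups on C5. O7-C5 rises to a double bond.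

Each reaction energy is taken between the separate, relaxed molecules of the two sides; the energies are electronic, in the gas phase; both levels are run on one set of geometries, from B3LYP-D3(BJ)/def2-SVP. This step's reaction energy reads -32.0 kcal/mol at B3LYP-D3(BJ)/def2-SVP and -25.8 kcal/mol at ωB97M-V/def2-TZVP; the shift is +6.2 kcal/mol. Within the class, over 36 counted steps, the median shift is +6.8 kcal/mol, with eight of ten between +6.2 kcal/mol and +7.7 kcal/mol; among those counted, this step lies at the lower end of that span. For a further step of this class, add 6.8 kcal/mol to the value at B3LYP-D3(BJ)/def2-SVP, and the result estimates that step's reaction energy at ωB97M-V/def2-TZVP; 0.9 kcal/mol is the margin, that span's farthest reach from its median; that margin is on the change of level alone. This step by the rule: -32.0 kcal/mol plus 6.8 kcal/mol comes to -25.2 kcal/mol; at ωB97M-V/def2-TZVP the calculation gives -25.8 kcal/mol, a gap of 0.6 kcal/mol, inside the margin; taken over unchanged, the value at B3LYP-D3(BJ)/def2-SVP would lie 6.2 kcal/mol from the one at ωB97M-V/def2-TZVP.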